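Which bonds have to be made, and which broken, in `CC[C:2]#[N+:4][N-:1]C.[CH2:9]=[O:3]>>CC[C:2]1=[N:4][N:1](C)[CH2:9][O:3]1`?

As drawn, from left to right, this step is a 1,3-dipolar cycloaddition of a nitrile imine to a carbonyl group.

Two bonds form: C2-O3, from the carbon of the nitrile imine to the carbonyl oxygen, and N1-C9, from the terminal nitrogen of the nitrile imine to the carbonyl carbon. No bond is drawn as breaking outright. O3-C9 drops to a single bond, and C2-N4, drawn triple on the left, stands double on the right.

What are the two molecules on the left? `CC[C:2]#[N+:4][N-:1]C` is the nitrile imine, with a formal plus charge on N4 and a formal minus charge on N1. `C=O` is formaldehyde.

What stands on the right? One molecule, `CC[C:2]1=[N:4][N:1](C)[CH2:9][O:3]1`, a five-membered ring of two carbons, two nitrogens and one oxygen. The formal charges of N4 and N1 are gone.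

What sits at the reacting atoms? C2 carries an ethyl group, N1 a methyl group, and C9 two hydrogens.

Geometries, harmonic frequencies and energies are all computed at B3LYP-D3(BJ)/def2-SVP in the gas phase; for both reaction energies the reactant side's energy is taken off the product side's: a difference between the separate, relaxed molecules of the two sides; in this class two molecules become one. This step's reaction energy: -59.0 kcal/mol in electronic energy, -52.8 kcal/mol with zero-point energy; the correction is +6.2 kcal/mol. Zero-point energy is what vibrations hold even at absolute zero; two molecules end as one, so free motion has turned into further vibrations, and the product side holds more zero-point energy. For the 22,029 computed steps of whatever class in which two molecules become one, the largest with 28 non-hydrogen atoms, the median correction is +4.5 kcal/mol, four in five from +3.4 kcal/mol to +5.6 kcal/mol; for a step whose class is not counted, that gives: electronic reaction energy plus 4.5 kcal/mol, margin 1.1 kcal/mol. That count is mostly of cycloadditions, though, and a whole class of any kind can lie outside its margin. +5.2 kcal/mol is the median correction of 67 counted steps of this one class; four in five of them lie from +4.2 kcal/mol to +6.3 kcal/mol; this step lies inside that range. On a further step of the class the estimate of the reaction energy with zero-point energy is its electronic reaction energy plus 5.2 kcal/mol, give or take 1.1 kcal/mol (how far that range reaches from its median); both margins are on the correction between the two kinds of energy, neither on the level's own error. Here the rule by the count of molecules yields -54.5 kcal/mol and the calculation -52.8 kcal/mol: a gap of 1.7 kcal/mol, outside that rule's margin of 1.1 kcal/mol. The class's rule yields -59.0 kcal/mol plus 5.2 kcal/mol, that is -53.8 kcal/mol, and leaves 1.0 kcal/mol to the computed -52.8 kcal/mol: inside the class's margin of 1.1 kcal/mol; of the two the class's rule lands nearer.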